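Let us start at the reactant end of the path, with every bond still as drawn. On the board we have `CC[O:9][CH2:4][CH:5]1CC1`. It is an ether. O9 carries an ethyl group on one side and the methylene carbon C4 on the other. C4 holds the hydrogen H4 and is joined to C5, which is one corner of a cyclopropane ring.

Now the products, `CC[O+:9]=[CH-:4]` and `C1C[CH2:5]1`. The cyclopropane leaves as a molecule of its own, and C5 carries the former H4 in it. The fragment that stays with the oxygen is drawn with a negative formal charge on C4 and a positive one on O9.

We read the bookkeeping straight off these drawings. C4-C5 breaks. C4-H4 breaks. C5-H4 forms. The three reacting atoms C4, C5 and H4 make a ring of three atoms at the transition state, so the hydrogen passes from one carbon to its direct neighbour while the link between these two carbons is given up.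

What do we want to know? How high is the climb? Where on the path does the transition state lie? Do the three bonds change in one go or in separate stages? And where do the atoms stand, and what is the energy, once the changes are over?

Two conventions go on the side of the board. On the bonds, by bond order is meant the Wiberg bond order in the IAO basis. On the energies, the level is B3LYP-D3(BJ)/def2-SVP in the gas phase and the energies are given in electronic energy, unless something else is named; a barrier is counted from the minimum at the reactant end of the path.

We walk along the path and stop on the way up, with our eyes on the three sides of the small ring, the distance from H4 to C5 above all. The calculation finds that at 23% of the stretch of the path in which the bonds change the electronic energy at B3LYP-D3(BJ)/def2-SVP in the gas phase is 80.6 kcal/mol above the minimum at the reactant end of the path, with C5-H4 at 1.65 Å (bond order 0.12), C4-H4 at 1.12 Å (0.82), C4-C5 at 2.19 Å (0.69).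

Next we ask for the top. According to the calculation, the transition state lies at 31% of the stretch of the path in which the bonds change. For the geometry there, the calculation finds that at 31% of the stretch of the path in which the bonds change the electronic energy at B3LYP-D3(BJ)/def2-SVP in the gas phase is 85.6 kcal/mol above the minimum at the reactant end of the path, with C5-H4 at 1.38 Å (bond order 0.33), C4-H4 at 1.22 Å (0.61), C4-C5 at 2.22 Å (0.53). As for the character of that point, judged by how far the bond changes have come, the transition state is early.

How high is that, stated as a barrier? The calculation gives a barrier of 85.6 kcal/mol in electronic energy above the minimum at the reactant end of the path at B3LYP-D3(BJ)/def2-SVP in the gas phase. On the same geometries the calculation gives a barrier of 89.3 kcal/mol in electronic energy above the minimum at the reactant end of the path at ωB97M-V/def2-TZVP//B3LYP-D3(BJ)/def2-SVP in the gas phase.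

Now the question of stages. The calculation finds that along the path the bonds change in one stage. For each bond we can ask where its change reaches the midpoint: C4-C5 reaches half of its change at 32% of the stretch of the path in which the bonds change, C5-H4 reaches half of its change at 35% of that stretch, and C4-H4 reaches half of its change at 35% of that stretch.

What remains is the product end. There we look at how the former H4 sits on C5, at the distance between C4 and C5, and at the energy of the two fragments side by side. The calculation finds that at 100% of the stretch of the path in which the bonds change the electronic energy at B3LYP-D3(BJ)/def2-SVP in the gas phase is 72.1 kcal/mol above the minimum at the reactant end of the path, with C5-H4 at 1.10 Å (bond order 0.89), C4-H4 at 1.99 Å (0.07), C4-C5 at 2.88 Å (0.06).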